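`O=[C:1]=[NH:7].C=[CH:6]NC(=O)O`

The ring of reacting atoms at the saddle point of this step has four members, C1, C6, H6 and N7, all but the hydrogen labelled in `O=[C:1]=[NH:7].C=[CH:6]NC(=O)O>>C=[C:6](NC(=O)O)[C:1](=O)[NH2:7]`. A carbon-carbon bond forms, a hydrogen-nitrogen bond forms, a carbon-hydrogen bond breaks and a carbon-nitrogen double bond becomes a single bond: this step and the other members of its class, steps that start from two molecules, taken from a public data set and computed anew, share this pattern of bonds. The class takes in which changing bonds share an atom and leaves out all else in a structure; in size the members go up to 10 non-hydrogen atoms.

Which molecules bring these atoms? One is isocyanic acid, `O=[C:1]=[NH:7]`. Its C1 stands between an oxygen and N7, with a double bond to each, and N7 carries one hydrogen of its own. The other, `C=[CH:6]NC(=O)O`, is a carbamic acid with a vinyl group on its nitrogen.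

Where in that second molecule does the change take place? C6 is the inner carbon of the vinyl group. It has a double bond to a methylene end and a single bond to the nitrogen of the carbamic acid group, and it carries H6. That nitrogen bears one hydrogen and the carbonyl carbon of the acid group, which holds a hydroxyl group as well.

Which bonds change between the named atoms? C1-C6 forms and joins the two molecules. C6-H6 breaks and N7-H6 forms. C1-N7 drops to a single bond.

What is new in the product? The product `C=[C:6](NC(=O)O)[C:1]([NH2:7])=O` has a primary amide group on C6: C1 bears the oxygen, N7 and C6, and N7 bears two hydrogens, one of them the former H6.

The two barriers told here count from the separated molecules; in this class two molecules meet at the saddle point; all at B3LYP-D3(BJ)/def2-SVP, geometries and harmonic frequencies too, as ideal gases at 298.15 K and 1 atm each. The Gibbs free energy of activation is the electronic barrier plus the changes in zero-point energy and thermal enthalpy, plus the entropy term, which is minus the temperature times the change in entropy. This step's barrier: 58.1 kcal/mol in electronic energy, 68.0 kcal/mol in free energy; the correction is +9.9 kcal/mol. Taken alone the entropy term amounts to +12.0 kcal/mol; joining two freely moving molecules into one unit at the saddle point trades translation and rotation for vibration. +9.0 kcal/mol is the median correction over 75 of the class's steps, and +7.4 kcal/mol to +11.2 kcal/mol holds four in five of them; the step told here lies inside that range. With 9.0 kcal/mol added, the electronic barrier met the barrier in free energy within 2.2 kcal/mol in at least four of five counted steps; the same serves for a further step of the class. Checked on this step itself: 67.1 kcal/mol from the rule, 68.0 kcal/mol from the calculation, a distance of 0.9 kcal/mol, inside the margin.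

How often such an estimate holds was counted on some computed cases of the class; for further cases it may hold less often.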